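`FC(F)(F)c1ccc(-[c:9]2[n:7][n:8][cH:1][n:2][n:3]2)cc1.C[C:5]#[CH:6]`

C9-C5 and C1-C6 are the bonds to look for in this drawing: `FC(F)(F)c1ccc(-[c:9]2[n:7][n:8][cH:1][n:2][n:3]2)cc1.C[C:5]#[CH:6]>>C[C:5]1=[CH:6][C@@H:1]2[N:8]=[N:7][C@@:9]1(c1ccc(C(F)(F)F)cc1)[N:3]=[N:2]2`. As drawn, from left to right, this step is a Diels-Alder reaction of an azine with an alkyne.

The azine, `FC(F)(F)c1ccc(-[c:9]2[n:7][n:8][cH:1][n:2][n:3]2)cc1`, is a tetrazine. Its six-membered ring holds four nitrogens and two carbons, and the two carbons stand opposite each other. One ring carbon, C1, bears a hydrogen. The other, C9, bears a phenyl ring with a trifluoromethyl group in the para position. The alkyne, `[CH:6]#[C:5]C`, is propyne: C5 bears the methyl group and C6 bears a hydrogen. The product, `CC1=C[C@H]2N=N[C@]1(c1ccc(C(F)(F)F)cc1)N=N2`, is one bicyclic molecule that holds every atom of both partners.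

Reading the labels, C9-C5 forms between the aryl-bearing ring carbon and the methyl-bearing alkyne carbon. C1-C6 forms between the two carbons that bear hydrogen. No atom leaves, and no pair of bonded atoms comes apart. C5-C6 drops to a double bond. In the old ring, C9-N3, C9-N7, N2-C1 and N8-C1 each drop to a single bond. N3-N2 and N7-N8 each rise to a double bond. C1 and C9 are the bridgeheads of the product, joined by three bridges of two atoms each: C6 and C5, N8 and N7, N2 and N3. The fourth neighbour of C1 is its hydrogen, and the fourth neighbour of C9 is a carbon of the aryl ring.

The energies are electronic, in the gas phase; both levels are run on one set of geometries, from B3LYP-D3(BJ)/def2-SVP; reaction energies are differences between the separate, relaxed molecules of the two sides. The reaction energy of this step is -35.9 kcal/mol at B3LYP-D3(BJ)/def2-SVP, -31.8 kcal/mol at B3LYP-D3(BJ)/def2-TZVP; that is a shift of +4.1 kcal/mol. In this class, with 182 steps counted, the shift has its median at +5.2 kcal/mol; +4.1 kcal/mol to +6.1 kcal/mol holds eight of ten; this step, one of those counted, lies at the lower end of that span. As to a further step of the class, add 5.2 kcal/mol to its reaction energy at B3LYP-D3(BJ)/def2-SVP to estimate the one at B3LYP-D3(BJ)/def2-TZVP, usually to within 1.1 kcal/mol (how far that span reaches from its median); what the margin covers is the shift's spread among the counted steps, not the error of either level. This step by the rule: -35.9 kcal/mol plus 5.2 kcal/mol comes to -30.7 kcal/mol; the calculation at B3LYP-D3(BJ)/def2-TZVP has -31.8 kcal/mol, 1.1 kcal/mol away, inside the margin; without the median shift the two values lie 4.1 kcal/mol apart.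

How often such an estimate holds was counted on some computed cases of the class; for further cases it may hold less often.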